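What is the barrier of this step in two kinds of calculation on one set of geometries, and what carries over from it to a next step of its class?

In `O=C(C(F)(F)F)[C:1]#[N+:2][S-:5]`, C1 bears a carbonyl group that carries a trifluoromethyl group, and C1 is triple-bonded to N2. N2 has a positive formal charge and is joined to S5, a terminal sulfur with a negative formal charge. In `c1coc([CH:9]=[O:3])n1`, C9 is an aldehyde carbon: it bears one hydrogen, is double-bonded to O3, and is attached to the oxazole ring at the ring carbon between the ring oxygen and the ring nitrogen. The step as drawn is `O=C(C(F)(F)F)[C:1]#[N+:2][S-:5].c1coc([CH:9]=[O:3])n1>>O=C(C(F)(F)F)[C:1]1=[N:2][S:5][O:3][C@@H:9]1c1ncco1`.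

As drawn, from left to right, this step is a 1,3-dipolar cycloaddition of a nitrile sulfide to a carbonyl group. This way round is one of two ways in which these two partners could add; calculation alone does not settle which way such partners take in an experiment.

Two bonds form. C1-C9 joins the nitrile sulfide carbon to the aldehyde carbon, and S5-O3 joins the terminal sulfur to the carbonyl oxygen. C9-O3 drops to a single bond. C1-N2, drawn as a triple bond in the reactant, is a double bond in the product. The product, `O=C(C(F)(F)F)[C:1]1=[N:2][S:5][O:3][C@@H:9]1c1ncco1`, holds a new five-membered ring of C1, N2, S5, O3 and C9, and neither N2 nor S5 has a formal charge. C9 now bears C1, O3, one hydrogen and the oxazole ring, and is drawn as a stereocentre.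

Barriers from the separated molecules, in electronic energy, in the gas phase, on geometries optimised at B3LYP-D3(BJ)/def2-SVP. 11.6 kcal/mol at B3LYP-D3(BJ)/def2-SVP, 13.9 kcal/mol at ωB97M-V/def2-TZVP: this step's barrier moves by +2.3 kcal/mol between the two. That move has a median of +3.0 kcal/mol in its class (52 steps computed alike) and runs from +2.0 kcal/mol to +4.0 kcal/mol in eight of ten: this step lies inside that span. What carries over to a next step computed alike is the barrier at B3LYP-D3(BJ)/def2-SVP plus the class's median, with an allowance of 1.0 kcal/mol, as an estimate of the barrier at ωB97M-V/def2-TZVP: the sum lay that near in eight of ten or more of the steps counted. Left as it stands, this step's 11.6 kcal/mol at B3LYP-D3(BJ)/def2-SVP lies 2.3 kcal/mol from its barrier at ωB97M-V/def2-TZVP; once the median is added the distance is 0.7 kcal/mol (the sum: 14.6 kcal/mol): within the allowance. This step does not belong to the 52 steps counted.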